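`CC(C)/[CH:7]=[S+:8]/[O-:3].C/[CH:5]=[CH:2]/OC(F)(F)F>>CC(C)[C@H:7]1[S:8][O:3][C@@H:2](OC(F)(F)F)[C@@H:5]1C`

`CC(C)/[CH:7]=[S+:8]/[O-:3].C/[CH:5]=[CH:2]/C>>CC(C)[C@@H:7]1[S:8][O:3][C@H:2](C)[C@H:5]1C`

The two reactions shown share their class: either one, taken from left to right as drawn, is a 1,3-dipolar cycloaddition of a sulfine (a thiocarbonyl oxide) to an alkene.

A single group separates the two structures: on C2 of the alkene, the trifluoromethoxy member carries a trifluoromethoxy group, and the methyl member carries a methyl group. The left-hand side of each reaction holds two molecules. One is the sulfine, in which C7 is double-bonded to S8, and S8, with a formal positive charge, is joined to O3, with a formal negative charge. The other is the alkene, in which C5 is double-bonded to C2. The right-hand side of each reaction holds one molecule, a five-membered ring of C7, S8, O3, C2 and C5. This ring has two bonds that the left-hand side lacks, C7-C5 and O3-C2. C7-S8 drops to a single bond, and C5-C2 drops to a single bond. The formal charges on S8 and O3 are gone. The changed group stands directly on C2, an atom whose bonds change, on both sides: on the left-hand side C2 is an alkene carbon, and on the right-hand side it is the ring carbon bonded to O3 and C5. The trifluoromethoxy group is attached through its own oxygen atom, which is separate from O3.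

Neither the kind of energy nor the level changes: each number is an electronic reaction energy at B3LYP-D3(BJ)/def2-SVP; which member has the lower, that is the more negative, reaction energy is said only for differences above 1.0 kcal/mol; one definition serves both members: right-hand side less left-hand side, taken between the separate, relaxed molecules of the two sides; the structures of reactants and products were optimised once, in the gas phase, and both media use them. In the gas phase, -50.8 kcal/mol is computed as the reaction energy of the trifluoromethoxy member, -45.7 kcal/mol as that of the methyl member: the trifluoromethoxy member is lower in reaction energy by 5.1 kcal/mol. The trifluoromethoxy member's reaction energy in a conductor-like polarizable continuum model of toluene amounts to -49.1 kcal/mol, the methyl member's to -44.1 kcal/mol, so that the trifluoromethoxy member lies 5.0 kcal/mol lower. The difference, the methyl member's reaction energy less the trifluoromethoxy member's, is what a formal exchange would cost or give: the methyl member's reaction forwards together with the trifluoromethoxy member's backwards. Between the gas phase and the conductor-like model of toluene the shifts in reaction energy are +1.7 kcal/mol for the trifluoromethoxy member, +1.6 kcal/mol for the methyl member; with its sign, the difference is +5.1 kcal/mol before and +5.0 kcal/mol after the change, 0.1 kcal/mol apart. For this class the count runs over 480 pairs, which draw on 376 reactions: by size, reaction energies shift by 1.8 kcal/mol in the median and differences change by 0.3 kcal/mol; eight in ten differences change by no more than 0.5 kcal/mol; a lower member can be named in the gas phase in 374 pairs: in the conductor-like model of toluene the same member is lower in 364, the other in none, and the call is too close in 10; that count includes this pair. Looking ahead to the next pair of this class, carry the difference in the gas phase over unchanged; eight times out of ten the difference in the conductor-like model of toluene lies within 0.5 kcal/mol of that; in 364 of the 374 ranked pairs the lower member stays the same; one reaction energy alone shifts by 1.8 kcal/mol in the median, at least double the 0.3 kcal/mol of a difference; the 0.5 kcal/mol reflects how the differences scatter, not how accurate the continuum model is. This pair's own difference changes by 0.1 kcal/mol between the two settings, within the rule's 0.5 kcal/mol; and the trifluoromethoxy member keeps the lower reaction energy from the gas phase to the conductor-like model of toluene.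

How often such an estimate holds was counted on some computed cases of the class; for further cases it may hold less often.

Oxidised sulfur needs a larger basis than def2-SVP. B3LYP-D3(BJ)/def2-SVP puts the gas-phase reaction energies too low: on the same geometries ωB97M-V/def2-TZVP gives -41.7 kcal/mol for the trifluoromethoxy member and -37.9 kcal/mol for the methyl member.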